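Notes for later. Reactant end of the path: no bond has started to change, and there are two separate molecules on the page, the alkyne `C[C:4]#[CH:9]` and the boron compound `Cl[B:1](c1ccccc1)[Cl:7]`. The whole step as drawn: `C[C:4]#[CH:9].Cl[B:1](c1ccccc1)[Cl:7]>>C/[C:4](=[CH:9]/[Cl:7])[B:1](Cl)c1ccccc1`. As drawn, from left to right, this step is a haloboration of an alkyne, boron and the halogen adding to one side over four centres.

Reading the drawing atom by atom. On the alkyne side, C4 carries the methyl group and C9 is the terminal carbon with its hydrogen; C4-C9 is the triple bond. On the boron side, B1 holds a phenyl ring and two chlorines, and only one of the chlorines has a label, Cl7. The other chlorine stays on B1 in the drawn product, and so does the phenyl ring. On the right-hand side, C4 holds B1 and the methyl group, C9 holds Cl7 and its hydrogen, and C4-C9 is drawn double. Counting what must happen: two bonds form, C4-B1 and C9-Cl7, and one breaks, B1-Cl7. Boron goes from two chlorines to one, and the four atoms C4, C9, Cl7 and B1 are the ones involved.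

What is open: how high the step climbs, where on the path the transition state sits, and in what sequence the three bonds move. Conventions for all of that: unless something else is named, an energy here is an electronic energy at B3LYP-D3(BJ)/def2-SVP in the gas phase and a barrier is counted from the complex of the two partners. Bond orders are Wiberg bond orders in the IAO basis.

Atoms to watch now: C4 against B1, C9 against Cl7, and B1 against Cl7. The point at 24% of the stretch of the path in which the bonds change has an electronic energy at B3LYP-D3(BJ)/def2-SVP in the gas phase of 20.7 kcal/mol above the complex of the two partners, with 1.92 Å for C4-B1 (bond order 0.40), 2.59 Å for C9-Cl7 (0.05), 1.88 Å for B1-Cl7 (0.91).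

Where does the transition state lie? The transition state is reached at 38% of the stretch of the path in which the bonds change. How high does the path reach there? The climb comes out as a barrier of 24.4 kcal/mol at B3LYP-D3(BJ)/def2-SVP in the gas phase, in electronic energy, above the complex of the two partners. Beside it stands a barrier of 25.7 kcal/mol at ωB97M-V/def2-TZVP//B3LYP-D3(BJ)/def2-SVP in the gas phase, in electronic energy, above the complex of the two partners. Early or late, going by the bonds? Early or late is judged here by the bond orders: on average the three forming and breaking bonds have come 44% of their way at the transition state (early under 40%, late over 60%), which makes it central; the place on the way, in per cent of the stretch, is a second measure. At the saddle point, how does C4-B1 stand against the other two bonds? At the transition state, C9-Cl7 is less advanced than C4-B1, and C4-B1 is further along than B1-Cl7 at the transition state.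

And the three bonds along the whole stretch: do they change together or one after the other? Along the path C4-B1 changes before C9-Cl7, and along the path C4-B1 changes before B1-Cl7. Along the path C9-Cl7 and B1-Cl7 change together. Along the path the bonds change in one stage. By what point has each bond made half of its change? C4-B1 has made half of its change by 29% of the stretch of the path in which the bonds change; C9-Cl7 has made half of its change by 46% of that stretch; B1-Cl7 has made half of its change by 51% of that stretch.

Now Cl7 again, on C9 and on B1. The point at 99% of the stretch of the path in which the bonds change has an electronic energy at B3LYP-D3(BJ)/def2-SVP in the gas phase of 2.0 kcal/mol below the complex of the two partners, with 1.57 Å for C4-B1 (bond order 0.94), 1.78 Å for C9-Cl7 (0.99), 2.70 Å for B1-Cl7 (0.11). From the point at 99% of that stretch the energy has 7.1 kcal/mol yet to fall to the minimum at the product end of the path. Across the step, the calculation gives a -9.1 kcal/mol reaction energy at B3LYP-D3(BJ)/def2-SVP in the gas phase, in electronic energy, between the minima at the two ends of the path.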